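In `N#Cc1ccc([C@H:6]([O:1][CH:4]=[CH2:9])[CH:7]=[CH2:5])cc1`, C6 is the stereogenic carbon, and it carries four different groups: a hydrogen, the ether oxygen O1, the alkene carbon C7 and a benzene ring. The cyano group stands para to C6 on that ring and is bonded to none of the reacting atoms. C7 bears a hydrogen and is doubly bonded to C5, a methylene end. On the other side of the ether oxygen, O1 is bonded to C4, which bears a hydrogen and is doubly bonded to C9, a second methylene end. The ring on C6 is thus the one group other than hydrogen on the carbon atoms that react. Traced from one methylene end to the other, the reacting atoms run C9, C4, O1, C6, C7, C5: an open chain with an alkene unit at each end.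

In the reaction the two methylene ends join: C9-C5 forms as a new carbon-carbon bond, and in the same step O1-C6 breaks. The other four bonds of the chain change their order as drawn: C4-O1 rises to a double bond, C6-C7 rises to a double bond, C9-C4 drops to a single bond and C7-C5 drops to a single bond.

The product, `N#Cc1ccc(/[CH:6]=[CH:7]/[CH2:5][CH2:9][CH:4]=[O:1])cc1`, is an open-chain aldehyde. O1 is now the carbonyl oxygen on C4, which keeps its hydrogen and forms the aldehyde end. C9 and C5 are neighbouring methylene groups that link C4 to C7. C6 and C7 make up an alkene drawn trans, with a hydrogen on each carbon. The benzene ring stays on C6, now an alkene carbon, and the cyano group stays para to C6.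

A card of this reaction's class is counted over 42 reactions that we have computed ourselves, each with a path that joins its two ends; each is, as drawn, a Claisen-type [3,3]-sigmatropic rearrangement of an allyl vinyl or allyl aryl ether, sulfide or amine; all of them are computed here along the path that passes through a boat-shaped saddle point and forms the new stereogenic double bond in the (E) form, and start from a 4-substituted allyl vinyl ether. A barrier counts from the minimum at the reactant end of the path; all energies are electronic, at ωB97M-V/def2-TZVP//B3LYP-D3(BJ)/def2-SVP in the gas phase. On the card the middle eight tenths of the barriers run from 32.3 kcal/mol to 36.5 kcal/mol, around a median of 34.6 kcal/mol. Tried on its own members, each left out in turn, the median of the others misses the calculated barrier by 1.3 kcal/mol on the mean; 76% of these estimates lie within two kcal/mol. For this reaction the estimate, the median of the other members, is 34.6 kcal/mol. Computed for this reaction itself, the barrier is 34.6 kcal/mol. Against the card's middle eight tenths this barrier lies inside the span. The estimate came out exactly right, to the tenth; the card's mean error is 1.3 kcal/mol. At the saddle point, C9-C5 measures 2.45 Å to 2.62 Å in eight of ten of the card's reactions, 2.55 Å by the card's estimate and 2.61 Å in the calculation; O1-C6 measures 2.00 Å to 2.08 Å in eight of ten of the card's reactions, 2.02 Å by the card's estimate and 2.01 Å in the calculation. As judged by how far its bonds have changed, the saddle point is central.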